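Picture the forecaster's opening thought on seeing `C=CCCC(=C)Oc1ccccc1` written on both sides of the arrow. The forecaster reasoned that reactant and product, being one molecule with its labels permuted, should lie at equal energy. From that symmetry it reasoned that the transition state would be the midpoint of the path, with the breaking and the forming bond of equal length.

Which atoms take part? You can read them off the drawing: `c1ccc(O[C:2]([CH2:3][CH2:1][CH:8]=[CH2:9])=[CH2:5])cc1>>c1ccc(O[C:2](=[CH2:3])[CH2:5][CH2:9][CH:8]=[CH2:1])cc1`. C5, C2, C3, C1, C8 and C9 form a ring of six atoms at the saddle point, and its shape is a boat. C1-C3 breaks and C9-C5 forms. The double bond C2-C5 drops to a single bond while C3-C2 rises to a double bond. On the other side C9-C8 drops to a single bond and C8-C1 rises to a double bond. The phenoxy group sits on C2.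

What did the forecaster make of that group? The forecaster argued that an oxygen donor on C2 should steady the radical-like character growing there. It reasoned that this would ease the step somewhat relative to the bare hydrocarbon and would pull the two partial bonds slightly tighter. The boat was expected to cost more than a chair, since to the forecaster the eclipsed allyl halves would suffer a destabilising interaction between C2 and C8. The forecaster pictured the parent boat barrier with a small deduction for the donor, and that was the barrier it expected.

Now to the calculation, and geometry comes before energy. Where do the bonds start and end? The optimised structures have C1-C3 measuring 1.54 Å at the reactant end of the path and C9-C5 measuring 1.55 Å at the product end of the path. At the saddle point you find C9-C5 measuring 2.14 Å at the transition state. The forecast of 2.08 Å for C9-C5 came out 0.06 Å too short, which counts as a hit. The other partial bond appears as C1-C3 measuring 2.13 Å. On that distance, the forecast of 2.08 Å for C1-C3 came out 0.05 Å too short, which counts as a hit.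

How far along are the bonds? A word on conventions: the charges are IAO charges and the bond orders are of Wiberg's kind, in the IAO basis, at B3LYP-D3(BJ)/def2-SVP. Across the gap the computed structure carries a bond order of 0.45 for C9-C5 at the transition state and a bond order of 0.45 for C1-C3. The phenoxy-bearing allyl unit shows a bond order of 1.39 for C3-C2 and a bond order of 1.40 for C2-C5. In terms of progress, C9-C5 has made 45% of its change in bond order, and C1-C3 has made 54% of its change in bond order. On average the two forming and breaking bonds stand at 50% of their change in bond order. As for where the saddle point lies on the path, the blind forecast that the transition state would be central holds: the transition state is central.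

How high is the climb? You need the convention for energies: what follows is electronic energy at PBE0-D3(BJ)/def2-TZVP on geometries from B3LYP-D3(BJ)/def2-SVP in the gas phase wherever nothing else is named, with each barrier counted from the minimum at the reactant end of the path. Between the two ends the calculation finds a -0.4 kcal/mol reaction energy in electronic energy between the minima at the two ends of the path at PBE0-D3(BJ)/def2-TZVP//B3LYP-D3(BJ)/def2-SVP in the gas phase. For the boat saddle point it yields a barrier in electronic energy above the minimum at the reactant end of the path at PBE0-D3(BJ)/def2-TZVP//B3LYP-D3(BJ)/def2-SVP in the gas phase that comes to 39.2 kcal/mol. The blind forecast of 37.0 kcal/mol for the barrier in electronic energy above the minimum at the reactant end of the path at PBE0-D3(BJ)/def2-TZVP//B3LYP-D3(BJ)/def2-SVP in the gas phase came out 2.2 kcal/mol too low.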